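What happens to the atoms of this ylide, and what becomes of the barrier of its step?

Start with the drawing, `C[S@+:2]([CH2-:1])[CH2:8][CH:5](CC#N)CC#N>>C[S:2][CH3:1].N#CC[C:5](CC#N)=[CH2:8]`. S2 bears a formal positive charge and three carbons: a methyl group, C1 and C8, and it is drawn with a defined configuration. C1 is a methylene carbon with the formal negative charge, bonded directly to S2. C8 is a methylene carbon between S2 and C5, and C5 holds H5 and two cyanomethyl groups.

The step drawn here, read from left to right, is an alpha',beta elimination of a free sulfonium ylide over five centres, the ylide carbon taking the beta hydrogen, giving an alkene and a sulfide.

H5 leaves C5 and passes to C1: the H5-C5 bond breaks and the H5-C1 bond forms. In the same step the C8-S2 bond breaks, and C5-C8 rises to a double bond. At the saddle point H5, C1, S2, C8 and C5 form a ring of five atoms. S2 ends as the neutral sulfur of `C[S:2][CH3:1]`, where C1 has become a methyl carbon. In `[CH2:8]=[C:5](CC#N)CC#N`, C8 is a terminal methylene carbon, and both cyanomethyl groups stand on C5. Neither product carries a formal charge.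

Every barrier here is an electronic energy at B3LYP-D3(BJ)/def2-SVP; every structure stays as optimised in the gas phase; a solvent model changes the energy alone; each barrier stands above the reactant at its lowest located minimum. This step's barrier is 6.1 kcal/mol in the gas phase and 8.3 kcal/mol in a conductor-like polarizable continuum model of acetonitrile: a change of +2.2 kcal/mol. Across the 62 steps counted in this class, this change of medium moves the barrier by +1.2 kcal/mol in the median; +0.3 kcal/mol to +2.2 kcal/mol covers eight of ten steps; this step is one of the counted; it lies at the upper edge of that span. Should a further step of the class come up, add 1.2 kcal/mol to its barrier in the gas phase to estimate the one in the conductor-like model of acetonitrile, in most cases within 1.0 kcal/mol, the span's greatest distance from the median; the margin speaks of the shift alone and leaves open whether the continuum model is right; more than half of the median shift is margin here (1.0 kcal/mol of 1.2 kcal/mol): the direction carries to a further step, the size much less so. Carried out on this step, the rule gives 6.1 kcal/mol plus 1.2 kcal/mol, that is 7.3 kcal/mol, beside 8.3 kcal/mol computed in the conductor-like model of acetonitrile, so that 1.0 kcal/mol lies between the two, inside the margin; the barrier in the gas phase, left as it is, lies 2.2 kcal/mol from the value computed in the conductor-like model of acetonitrile.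

How often such an estimate holds was counted on some computed cases of the class; for further cases it may hold less often.

With the geometries unchanged, a better level, ωB97M-V/def2-TZVP, gives this step a gas-phase barrier of 15.4 kcal/mol.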